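`CO[B:3](OC)[CH2:2][CH:5]=[CH2:8].CC[CH:4]=[O:6]`

The bonds C8-C4, B3-O6 and C2-B3 are the ones to look for in the reaction as drawn: `CO[B:3](OC)[CH2:2][CH:5]=[CH2:8].CC[CH:4]=[O:6]>>CC[C@H:4]([CH2:8][CH:5]=[CH2:2])[O:6][B:3](OC)OC`. As drawn, from left to right, this step is an allylboration of an aldehyde. Two molecules stand on the left. In `[CH2:8]=[CH:5][CH2:2][B:3](OC)OC`, B3 carries two methoxy groups and is joined to the methylene carbon C2 of an allyl chain; C2 is bonded to C5, which bears one hydrogen and is doubly bonded to the terminal methylene carbon C8. The partner, `CC[CH:4]=[O:6]`, is propanal: its aldehyde carbon C4 carries an ethyl group and one hydrogen and is doubly bonded to O6. One molecule stands on the right, the borate ester `[CH2:2]=[CH:5][CH2:8][C@@H:4](CC)[O:6][B:3](OC)OC`. C8-C4 forms, joining the terminal carbon of the chain to the aldehyde carbon. B3-O6 forms, joining boron to the aldehyde oxygen. C2-B3 breaks, which leaves B3 bonded to three oxygen atoms and to no carbon. C5-C2 rises to a double bond, making C2 the terminal methylene carbon of the product, and C8-C5 drops to a single bond. O6-C4 drops to a single bond as well. C4 now carries four different groups, namely ethyl, hydrogen, O6 and C8, and the product is drawn with one defined configuration at that carbon. The two levels differ in how the energy is computed, not in the structures: the geometries are those of B3LYP-D3(BJ)/def2-SVP; by reaction energy is meant the difference between the separate, relaxed molecules of the two sides; all energies are electronic energies in the gas phase. For this step the calculation gives a reaction energy of -39.7 kcal/mol at B3LYP/def2-SVP and of -44.4 kcal/mol at B3LYP-D3(BJ)/def2-SVP, a shift of -4.7 kcal/mol. Within the class, over 98 counted steps, the shift has a median of -5.9 kcal/mol, eight of ten from -7.0 kcal/mol to -4.7 kcal/mol; this step, one of those counted, lies at the upper end of that span. On a further step of the class, its reaction energy at B3LYP/def2-SVP less 5.9 kcal/mol stands for the one at B3LYP-D3(BJ)/def2-SVP, allowing 1.2 kcal/mol, that span's farthest reach from its median; it is the shift's spread that the margin measures: how near either level comes to the true value is another matter. This step by the rule: -39.7 kcal/mol less 5.9 kcal/mol comes to -45.6 kcal/mol; the calculation at B3LYP-D3(BJ)/def2-SVP has -44.4 kcal/mol; the difference, 1.2 kcal/mol, is inside the margin.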